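Start with the bonds that form and break in this rhodium step: `[RhH2+:4]<-1<-2(<-[OH:8]C)(<-[P:6](c3ccccc3)(CC[P:2]1(c1ccccc1)c1ccccc1)c1ccccc1)<-[CH2:7]=[CH:3]2Cn1cc(n[n:1]1)CN1C(c2c(cccc2)C1=O)=O>>[RhH+:4]<-1([C@H:3]([CH3:7])Cn2cc(n[n:1]2)CN2C(c3c(C2=O)cccc3)=O)(<-[OH:8]C)<-[P:6](c2ccccc2)(c2ccccc2)CC[P:2]1(c1ccccc1)c1ccccc1`. C7-H4 forms while Rh4-H4 and Rh4-C7 turn into an agostic contact. A neural network potential named OrbMol v2 yielded energies and structures. An arrow shows a ligand atom that lends electrons to the metal, and arrows from neighbouring carbons stand for one side-on hold. What happens here is an insertion of an alkene into one rhodium-hydrogen bond of a cationic dihydride. At the start Rh4 holds bis(diphenylphosphino)ethane and methanol. The same metal also holds two hydrides, H4 among them, and the alkene through C3 and C7. H8 is the hydroxyl hydrogen of the methanol. The arm on C3 runs through a methylene to a triazole ring holding N1, then through a second methylene to a phthalimide. The alkene starts lined up with the bond from Rh4 to H4, so no turn is in the barrier.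

The forecaster worked from the drawing, the kind of step and a note on the starting form, with no number in hand. It took the metal for an electrophilic cationic centre with two hydrides, holding the alkene weakly with poor donation back. It judged that H4, already aligned with the alkene, needed little reorganisation, and that the remaining hydride and the phosphines kept the metal-hydrogen bonds reactive, which together pointed to a low barrier. It saw H4 going to C7 and the metal staying on C3 as a secondary alkyl, and it charged a little for that, since the more substituted carbon had to stay near the phenyl groups of the rigid chelate. It thought the methanol too small and weak to hinder the motion, and the remote triazole and imide likely to add only a little strain in the gas phase. It counted on an agostic contact from the new methyl group to fill the vacant site and steady the late part of the path. It therefore settled on a small barrier and an early to intermediate saddle point, with the metal-hydrogen bond stretched only modestly as the hydrogen bent toward C7.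

OrbMol v2 approximates ωB97M-V/def2-TZVPD, and a small network trained at that level on like steps corrected its electronic energies. Zero-point energy is not part of the electronic energies, while a hydrogen moves in this step. The zero is the first minimum, in gas-phase electronic energy. The calculation shows an activation barrier of 4.7 kcal/mol. A single initial conformer lies behind the barrier. One arrangement of the ligands was computed. On the barrier the forecaster named 7.0 kcal/mol, which is 2.3 kcal/mol too high. The end lies at -0.4 kcal/mol against the start, which counts as level.

Now follow the migrating hydrogen. Rh4-H4 moves from 1.57 Å before the step to 1.63 Å at the transition state and to 1.87 Å after the step. On Rh4-H4 at the saddle the forecaster named 1.67 Å, which is 0.04 Å too long. No length is given for C7-H4 at the transition state, where the method is less sure. C7-H4 is 1.18 Å after the step. It is not drawn, but at the end H4 and C7 are still held by Rh4, an agostic contact. Before the step Rh4-C7 is 2.27 Å, at the saddle point 2.23 Å, after the step 2.35 Å.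

Turn next to the alkene carbons. C3-C7 passes from 1.37 Å before the step to 1.43 Å in the transition state and to 1.50 Å after the step. Rh4-C3 runs from 2.15 Å at the saddle point to 2.07 Å after the step. Then look at the two phosphorus atoms of the chelate. Rh4-P6 moves from 2.38 Å before the step to 2.32 Å at the saddle point and to 2.23 Å after the step. Rh4-P2 runs from 2.26 Å before the step to 2.31 Å at the transition state and to 2.35 Å after the step. One last contact runs from the methanol to the triazole ring. H8···N1 is 1.7 Å at all three points. Keep two conditions in mind when you use these figures. The whole carries one positive charge overall, and the counterion was left out. Just this one step of the cycle was calculated.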